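On the ring alkene `CC(=O)O[C:5]1=[CH:9]CCCC1`, C5 carries an acetoxy group and no hydrogen, while its double-bond neighbour C9 carries one hydrogen, and both belong to a six-membered carbon ring. On the sulfine `C/[CH:7]=[S+:1]/[O-:3]`, C7 carries a methyl group and one hydrogen, and S1 stands between C7 and O3. The product is `CC(=O)O[C@@:5]12CCCC[C@@H:9]1[O:3][S:1][C@H:7]2C`.

As drawn, from left to right, this step is a 1,3-dipolar cycloaddition of a sulfine (a thiocarbonyl oxide) to an alkene.

The group on the reacting carbon of the ring sits under the dipole's middle atom, and the ring that holds the reacting double bond points away from that atom; this sulfine has two forms, and this step starts from the one with the larger group on carbon across from the oxygen; its barrier and reaction energy count from that form alone.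

S1 is drawn with a plus charge and O3 with a minus charge, and the product carries neither charge. Two bonds form: C7-C5 joins the methyl-bearing carbon to the acetoxy-bearing carbon, and O3-C9 joins the oxygen end of the sulfine to the ring carbon with the hydrogen. C7-S1 drops to a single bond, and C5-C9 drops to a single bond. The product holds a five-membered ring of C5, C7, S1, O3 and C9, which shares the C5-C9 edge with the six-membered carbon ring. In the product, C5 is bonded to one oxygen and three carbons, and C5, C7 and C9 are each drawn as stereocentres.

The geometries are those optimised in the gas phase, and a solvent model enters by single-point energies on them; every barrier is taken from the separated molecules; the level is B3LYP-D3(BJ)/def2-SVP throughout, and the kind of energy is electronic.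

For this step a barrier of 9.1 kcal/mol in the gas phase stands beside one of 11.5 kcal/mol in a conductor-like polarizable continuum model of acetonitrile; that makes a shift of +2.4 kcal/mol.

Looking at all 492 counted steps of this class, the same change of medium shifts the barrier by +2.5 kcal/mol in the median, and by +1.2 kcal/mol to +3.6 kcal/mol in eight of ten; this step, itself not counted, lies within that span.

If a further step of this class is in question, the class's rule gives that step's barrier in the conductor-like model of acetonitrile as the one in the gas phase plus 2.5 kcal/mol, in most cases within 1.3 kcal/mol, the span's greatest distance from the median; the margin is on the shift alone, not on how true the continuum model is; with 1.3 kcal/mol of margin on 2.5 kcal/mol, eight cases of ten share the sign of the shift, while its size runs from +1.2 kcal/mol to +3.6 kcal/mol.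

Taking this step as the case, 9.1 kcal/mol plus 2.5 kcal/mol is 11.6 kcal/mol, and the calculation in the conductor-like model of acetonitrile has 11.5 kcal/mol; the gap, 0.1 kcal/mol, lies inside the margin; without the 2.5 kcal/mol of the rule the gap is 2.4 kcal/mol.

How often such an estimate holds was counted on some computed cases of the class; for further cases it may hold less often.

A basis as small as def2-SVP describes oxidised sulfur poorly. On the same geometries the more reliable ωB97M-V/def2-TZVP gives this step a gas-phase barrier of 20.2 kcal/mol.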